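`COC[C:7]#[N+:5][S-:1].C[C:8](C)=[N:6]C(F)(F)F`

The bonds C7-C8 and S1-N6 have to be made in `COC[C:7]#[N+:5][S-:1].C[C:8](C)=[N:6]C(F)(F)F>>COC[C:7]1=[N:5][S:1][N:6](C(F)(F)F)[C:8]1(C)C`. The drawing marks no bond as broken outright. C7-N5 is drawn as a triple bond on the left and as a double bond on the right, and C8-N6 drops to a single bond. C7 carries the methoxymethyl group, C8 carries two methyl groups, and N6 carries the trifluoromethyl group. The product is a five-membered ring that holds one sulfur, two nitrogen and two carbon atoms. The step drawn here, read from left to right, is a 1,3-dipolar cycloaddition of a nitrile sulfide to an imine. This way round is one of two ways in which these two partners could add; calculation alone does not settle which way such partners take in an experiment.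

Two questions stand open. How high is the saddle point between the separated molecules and this ring? And how far does that height depend on the kind of energy that is quoted? Each of the numbers below belongs to one and the same saddle point. The setting, unless another is named: electronic energy, ωB97M-V/def2-TZVP//B3LYP-D3(BJ)/def2-SVP, the gas phase, with a barrier measured from the separated molecules. The calculation arrives at a barrier that comes to 15.9 kcal/mol in electronic energy above the separated molecules at ωB97M-V/def2-TZVP//B3LYP-D3(BJ)/def2-SVP in the gas phase.

The electronic energy leaves the vibrations of the nuclei out of the count. Zero-point energy is the vibrational energy that a molecule keeps even in its lowest vibrational state. With that term in the count, the step has a barrier that comes to 17.3 kcal/mol in electronic energy with zero-point energy above the separated molecules at ωB97M-V/def2-TZVP//B3LYP-D3(BJ)/def2-SVP in the gas phase. Going from electronic energy to electronic energy with zero-point energy at B3LYP-D3(BJ)/def2-SVP in the gas phase raises the barrier, counted from the separated molecules, by 1.4 kcal/mol.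

Enthalpy comes next, and the step has a barrier that comes to 16.4 kcal/mol in enthalpy above the separated molecules at ωB97M-V/def2-TZVP//B3LYP-D3(BJ)/def2-SVP in the gas phase. Going from electronic energy to enthalpy at B3LYP-D3(BJ)/def2-SVP in the gas phase moves the barrier, counted from the separated molecules, by 0.5 kcal/mol: the two values count as about the same.

Free energy is the next kind, taken here in the harmonic treatment, and the calculation yields a barrier that comes to 32.0 kcal/mol in free energy (harmonic, 1 atm) above the separated molecules at ωB97M-V/def2-TZVP//B3LYP-D3(BJ)/def2-SVP in the gas phase. Going from electronic energy to free energy (harmonic, 1 atm) at B3LYP-D3(BJ)/def2-SVP in the gas phase raises the barrier, counted from the separated molecules, by 16.1 kcal/mol.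

Now the treatment of the low modes changes, and the step has a barrier that comes to 32.2 kcal/mol in free energy (low modes after Grimme, 1 atm) above the separated molecules at ωB97M-V/def2-TZVP//B3LYP-D3(BJ)/def2-SVP in the gas phase. Going from electronic energy to free energy (low modes after Grimme, 1 atm) at B3LYP-D3(BJ)/def2-SVP in the gas phase raises the barrier, counted from the separated molecules, by 16.3 kcal/mol.

The standard state remains to be varied. Moving the reference from a pressure to a concentration, the harmonic treatment yields a barrier that comes to 30.1 kcal/mol in free energy (harmonic, 1 M) above the separated molecules at ωB97M-V/def2-TZVP//B3LYP-D3(BJ)/def2-SVP in the gas phase. Going from electronic energy to free energy (harmonic, 1 M) at B3LYP-D3(BJ)/def2-SVP in the gas phase raises the barrier, counted from the separated molecules, by 14.2 kcal/mol. The treatment of the low modes at this reference yields a barrier that comes to 30.3 kcal/mol in free energy (low modes after Grimme, 1 M) above the separated molecules at ωB97M-V/def2-TZVP//B3LYP-D3(BJ)/def2-SVP in the gas phase. Going from electronic energy to free energy (low modes after Grimme, 1 M) at B3LYP-D3(BJ)/def2-SVP in the gas phase raises the barrier, counted from the separated molecules, by 14.4 kcal/mol.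

Where does the step lead? The step has a reaction energy that comes to -28.4 kcal/mol in electronic energy between the minima at the two ends of the path at ωB97M-V/def2-TZVP//B3LYP-D3(BJ)/def2-SVP in the gas phase. It has a reaction energy that comes to -17.3 kcal/mol in electronic energy between the minima at the two ends of the path at B3LYP-D3(BJ)/def2-SVP in the gas phase.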